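Three bonds have to change in `C[N+:2](C)([CH2-:4])[CH2:7][CH2:5]C(F)(F)F>>C[N:2](C)[CH3:4].FC(F)(F)[CH:5]=[CH2:7]`: H5-C4 forms, H5-C5 breaks and C7-N2 breaks. The step drawn here, read from left to right, is an alpha',beta elimination of a free ammonium ylide over five centres, the ylide carbon taking the beta hydrogen, giving an alkene and a tertiary amine.

Start with the left side of the drawing. N2 bears the positive charge and is bonded to four carbons: two methyl groups, C4 and C7. C4 is the ylide carbon, with the formal negative charge on it. C7 is a methylene group joined to C5, and C5 holds H5 and the trifluoromethyl group. H5 thus has to pass from C5 to C4, and C7 has to leave N2.

The right side holds two molecules. One is the amine `C[N:2](C)[CH3:4]`, in which N2 keeps its two methyl groups and C4 has become a third methyl group by taking up H5. The other is the alkene `[CH2:7]=[CH:5]C(F)(F)F`, in which C5-C7 rises to a double bond and the trifluoromethyl group stays on C5.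

Two conventions are needed for the numbers that come now. Barriers are counted from the minimum at the reactant end of the path; unless something else is named they are given in electronic energy, in the gas phase, at B3LYP-D3(BJ)/def2-SVP. The bond orders are of Wiberg's kind, in the IAO basis.

With both sides read, the path itself comes next. Where does the transition state lie? The transition state lies at 14% of the stretch of the path in which the bonds change. The three forming and breaking bonds have made 14% of their change in bond order at the transition state, on average: by that measure (under 40% early, over 60% late) it is early; where it lies on the way, in per cent of the stretch, is another measure.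

The next number belongs to that same saddle point. How high is the barrier? The calculation gives a barrier in electronic energy above the minimum at the reactant end of the path at B3LYP-D3(BJ)/def2-SVP in the gas phase that comes to 2.4 kcal/mol. Beside it stands a barrier in electronic energy above the minimum at the reactant end of the path at ωB97M-V/def2-TZVP//B3LYP-D3(BJ)/def2-SVP in the gas phase that comes to 8.3 kcal/mol.

The path can now be followed from the reactant end. The atoms to look at are H5 with its neighbours C5 and C4, and C7 with N2. 26% into the stretch of the path in which the bonds change, the electronic energy at B3LYP-D3(BJ)/def2-SVP in the gas phase stands at 1.7 kcal/mol above the minimum at the reactant end of the path; H5-C4 is 2.10 Å long (bond order 0.11), H5-C5 is 1.14 Å long (0.82), C7-N2 is 1.97 Å long (0.49).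

Do C7-N2, H5-C5 and H5-C4 change together or one after the other? Along the path C7-N2 changes before H5-C5, and along the path H5-C5 and H5-C4 change together. C7-N2 is half changed at 30% of the stretch of the path in which the bonds change, and H5-C4 is half changed at 52% of that stretch.

The next atoms to watch are H5 and C4, then C7 and N2. 96% into the stretch of the path in which the bonds change, the electronic energy at B3LYP-D3(BJ)/def2-SVP in the gas phase stands at 35.3 kcal/mol below the minimum at the reactant end of the path; H5-C4 is 1.11 Å long (bond order 0.93), H5-C5 is 2.31 Å long (0.02), C7-N2 is 2.39 Å long (0.12). The point at 96% of that stretch is not the path's end: its energy stands 9.4 kcal/mol above the minimum at the product end of the path. The whole step carries a -44.7 kcal/mol reaction energy in electronic energy between the minima at the two ends of the path at B3LYP-D3(BJ)/def2-SVP in the gas phase.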